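Forecast retold, then the numbers, for the addition of `C[CH3:9]` to `CC(C)C[N:1]=[C:5]=O`, giving `CCC(=O)NCC(C)C`.

On seeing the structures, the forecaster thought that nothing here was activated. It reasoned that the alkane's bond to hydrogen would be hard to break, and that the carbon would have no group to help it. To the forecaster the hydrogen should not be acidic, so the transfer would get no electronic help. The forecaster judged that the cumulene carbon could accept the attack and that the nitrogen could take up the hydrogen. The forecaster pictured a four-membered cyclic arrangement in which overlap would be poor, so it expected a very high barrier.

On the look of the transition state, the forecaster argued that the release of energy overall should pull the saddle point toward the reactants. It reasoned that the difficulty of breaking the bond to hydrogen would push the other way, so it guessed a central transition state. The hydrogen was expected to sit roughly midway between its old and its new partner. The new carbon-carbon bond was expected to be still long.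

Now what can be read off the drawing. C9-C5 forms, N1-H9 forms and C9-H9 breaks. The four atoms C9, H9, N1 and C5 make up the ring of reacting atoms. Names for later use: partner A is `C[CH3:9]`, which bears H9 and C9, and partner B is `CC(C)C[N:1]=[C:5]=O`, which bears N1 and C5.

Geometry comes next, bond by bond. At the saddle point the carbon-carbon contact appears as C9-C5 measuring 1.98 Å at the transition state. For that distance, the forecast of 2.15 Å for C9-C5 came out 0.17 Å too long. For reference, the finished amide has C9-C5 measuring 1.53 Å at the product end of the path.

Then the hydrogen on its way to nitrogen. The optimised structure has N1-H9 measuring 1.32 Å at the transition state. The forecast of 1.40 Å for N1-H9 came out 0.08 Å too long, which counts as a hit. On the other side of the hydrogen, the computed structure shows C9-H9 measuring 1.37 Å, against C9-H9 measuring 1.10 Å at the reactant end of the path.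

How far along are the bonds? A note on definitions: charges are IAO charges and bond orders are Wiberg bond orders in the IAO basis, at B3LYP-D3(BJ)/def2-SVP. In the calculation C9-C5 has covered 43% of the way to its product bond order at the transition state, and N1-H9 has covered 41% of the way to its product bond order. For the bond being given up, C9-H9 has covered 66% of the way to its product bond order. Over the whole set, the three forming and breaking bonds have made 50% of their change in bond order on average. As to where the saddle point lies, the blind forecast that the transition state would be central holds: the transition state is central. Also worth noting: along the path the bonds change in one stage.

Charge flow between the two molecules: partner A has given up 0.17 e of charge at the transition state.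

Now the energies. Convention to keep in mind: barriers are counted from the separated molecules; unless something else is named they are given in electronic energy, in the gas phase, at ωB97M-V/def2-TZVP//B3LYP-D3(BJ)/def2-SVP. Splitting the climb into its parts, the 32.8 kcal/mol of electronic energy to distort partner A, the 31.6 kcal/mol of electronic energy to distort partner B and the electronic interaction energy of 4.6 kcal/mol between them add up to the barrier of 69.0 kcal/mol in electronic energy above the separated molecules at B3LYP-D3(BJ)/def2-SVP in the gas phase. A second functional on the same geometry yields a barrier in electronic energy above the separated molecules at M06-2X/def2-TZVP//B3LYP-D3(BJ)/def2-SVP in the gas phase that comes to 70.8 kcal/mol. The reference value for these notes is a barrier in electronic energy above the separated molecules at ωB97M-V/def2-TZVP//B3LYP-D3(BJ)/def2-SVP in the gas phase that comes to 69.8 kcal/mol. Set against this value, the blind forecast of 58.0 kcal/mol for the barrier in electronic energy above the separated molecules at ωB97M-V/def2-TZVP//B3LYP-D3(BJ)/def2-SVP in the gas phase came out 11.8 kcal/mol too low.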